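Take the groups first, as you see them in `COC(=O)[C:3]1=[C:4](OC)[N:9](C)[C:5](=[O:10])[C:8]1=[O:7]`: a methyl ester on C3, a methoxy group on C4, a methyl group on N9, O10 as a carbonyl oxygen on C5, and O7 as a carbonyl oxygen on C8. The ring of this molecule has five members. C5 and C8 are neighbours in it, and C5 is also bonded to N9. The whole step, as drawn, is `COC(=O)[C:3]1=[C:4](OC)[N:9](C)[C:5](=[O:10])[C:8]1=[O:7]>>COC(=O)[C:3](/[C:4](OC)=[N:9]/C)=[C:8]=[O:7].[C-:5]#[O+:10]`. The step drawn here, read from left to right, is a loss of carbon monoxide from a pyrrole-2,3-dione to an imidoylketene.

What do you find on the right of the arrow? You find two molecules: the open-chain `C/[N:9]=[C:4](\OC)[C:3](=[C:8]=[O:7])C(=O)OC` and carbon monoxide, `[C-:5]#[O+:10]`. Which bonds are gone? N9-C5 and C5-C8 break, and C5 leaves with O10 as the small molecule. Which pairs of atoms are newly joined? There are none: every bonded pair on the right is already bonded on the left. The changes lie in bond order. N9-C4 rises to a double bond, C8-C3 rises to a double bond, C3-C4 drops to a single bond, and C5-O10 rises to a triple bond. What sits at C8 on the right? It has two neighbours, C3 and O7, with a double bond to each. In carbon monoxide as drawn, C5 carries a formal negative charge and O10 a formal positive charge.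

A reaction energy is the difference between the separate, relaxed molecules of the two sides; electronic energies in the gas phase are used throughout; both levels are run on one set of geometries, from B3LYP-D3(BJ)/def2-SVP. At B3LYP-D3(BJ)/def2-SVP this step's reaction energy is 41.4 kcal/mol; at B3LYP-D3(BJ)/def2-TZVP it is 32.2 kcal/mol, a shift of -9.2 kcal/mol. In this class, with 226 steps counted, the same change of level shifts the reaction energy by -9.1 kcal/mol in the median, by -9.6 kcal/mol to -8.5 kcal/mol in eight of ten; among those counted, this step lies inside that span. Given a further step of the class, its reaction energy at B3LYP-D3(BJ)/def2-SVP less 9.1 kcal/mol stands for the one at B3LYP-D3(BJ)/def2-TZVP, usually to within 0.6 kcal/mol, as far as that span reaches from the median; what the margin covers is the shift's spread among the counted steps, not the error of either level. On this step: 41.4 kcal/mol less 9.1 kcal/mol gives 32.3 kcal/mol; the value computed at B3LYP-D3(BJ)/def2-TZVP is 32.2 kcal/mol; the difference, 0.1 kcal/mol, is inside the margin.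

How often such an estimate holds was counted on some computed cases of the class; for further cases it may hold less often.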